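`Clc1ccccc1[N:7]=[N+:5]=[N-:6].C[C:1]#[CH:4]>>C[c:1]1[n:7](-c2ccccc2Cl)[n:5][n:6][cH:4]1`

`Fc1ccc([N:7]=[N+:5]=[N-:6])cc1.C[C:1]#[CH:4]>>C[c:1]1[n:7](-c2ccc(F)cc2)[n:5][n:6][cH:4]1`

The pair shown is made of two reactions of a single class: each time, from left to right as drawn, a 1,3-dipolar cycloaddition of an azide to an alkyne.

Both the 2-chlorophenyl member and the 4-fluorophenyl member start from the same alkyne, in which C1 bears a methyl group, C4 bears a hydrogen, and a triple bond joins the two. On the left-hand side of each reaction stand two separate molecules: this alkyne and an aryl azide with the nitrogen chain N7, N5, N6, where N7 carries the aryl ring, N5 a formal positive charge and N6 a formal negative charge. On the right-hand side stands one molecule, a triazole, whose ring of five atoms runs C1, N7, N5, N6, C4. Two bonds are new on this side, N7-C1 and N6-C4, the same two in both reactions. The C1-C4 triple bond and the formal charges on N5 and N6 are gone. The one group that differs is the aryl ring, which stands directly on N7, an atom whose bonds change, on both sides of each reaction. In the 2-chlorophenyl member the chlorine sits on the ring carbon next to the one bonded to N7; in the 4-fluorophenyl member the fluorine sits on the ring carbon opposite that one.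

One definition serves both members: right-hand side less left-hand side, taken between the separate, relaxed molecules of the two sides; reactants and products keep the structures optimised at B3LYP-D3(BJ)/def2-SVP, at whichever level their energy is computed; gas phase and electronic energy are common to the four reaction energies; lower means further towards the negative; at 1.0 kcal/mol or less apart, two reaction energies are too close to call.

Taken at M06-2X/def2-TZVP, the reaction energy is -68.5 kcal/mol in the 2-chlorophenyl member's case and -67.1 kcal/mol in the 4-fluorophenyl member's: a difference of 1.4 kcal/mol, and the 2-chlorophenyl member lies lower.

At ωB97M-V/def2-TZVP the reaction energy of the 2-chlorophenyl member is -73.0 kcal/mol and that of the 4-fluorophenyl member -70.7 kcal/mol; the difference comes to 2.3 kcal/mol, and the lower value belongs to the 2-chlorophenyl member.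

The difference, the 4-fluorophenyl member's reaction energy less the 2-chlorophenyl member's, is itself a reaction energy: that of a formal exchange, the 4-fluorophenyl member's reaction run forwards and the 2-chlorophenyl member's run backwards.

Putting ωB97M-V/def2-TZVP in place of M06-2X/def2-TZVP shifts the 2-chlorophenyl member's reaction energy by -4.5 kcal/mol and the 4-fluorophenyl member's by -3.6 kcal/mol; the difference between the two changes by 0.9 kcal/mol, from +1.4 kcal/mol to +2.3 kcal/mol.

In this class, where 697 pairs of 504 reactions are counted, the median shift of a reaction energy is 3.5 kcal/mol in size, the median change of a difference 0.2 kcal/mol; eight in ten differences change by 0.4 kcal/mol or less; ranking is possible at M06-2X/def2-TZVP for 469 pairs: at ωB97M-V/def2-TZVP the ranking comes out the same in 432, opposite in none, too close to call in 37; this pair is one of the pairs counted for the class.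

On a further pair from this class, take the difference at ωB97M-V/def2-TZVP to be its value at M06-2X/def2-TZVP: within 0.4 kcal/mol of that value eight times out of ten; the ranking is kept in 432 of 469 ranked pairs; for a single reaction energy the median shift is 3.5 kcal/mol: at least twice a difference's 0.2 kcal/mol; whether either level is right in itself, these counts do not say.

Carried over unchanged, this pair's difference would be off by 0.9 kcal/mol, outside the 0.4 kcal/mol allowed; the ranking is the same both times: the 2-chlorophenyl member lies lower at M06-2X/def2-TZVP and at ωB97M-V/def2-TZVP.

How often such an estimate holds was counted on some computed cases of the class; for further cases it may hold less often.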